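Two rival paths start from the same pair of structures, `[CH:4]#[N+:6][CH2-:8]` and `CCOC(=O)C[C:9]#[CH:2]`, and they differ in which end of the one meets which end of the other. One partner is a chain of three atoms: C4, a carbon with one hydrogen, is triply bonded to N6, which bears a positive formal charge, and N6 is joined to C8, a methylene end with a negative formal charge. The other partner has a triple bond between C2, which bears one hydrogen, and C9, which bears a methylene group linked to the ester group. Each end of the chain must find a carbon of that triple bond, and two new carbon-carbon bonds form on either path. Path 1 is drawn as `[CH:4]#[N+:6][CH2-:8].CCOC(=O)C[C:9]#[CH:2]>>CCOC(=O)C[C:9]1=[CH:2][CH:4]=[N:6][CH2:8]1`: C4-C2 forms and C8-C9 forms. Path 2 is drawn as `[CH:4]#[N+:6][CH2-:8].CCOC(=O)C[C:9]#[CH:2]>>CCOC(=O)C[C:9]1=[CH:2][CH2:8][N:6]=[CH:4]1`: C4-C9 forms and C8-C2 forms. Each product holds a five-membered ring of four carbons and one nitrogen, with one carbon-carbon double bond and one carbon-nitrogen double bond in the ring, and the triple bond between C2 and C9 is drawn there as a double bond. The two products are isomers that differ in the place of the ring methylene: in `CCOC(=O)C[C:9]1=[CH:2][CH:4]=[N:6][CH2:8]1` C8 is bonded to C9, the ring carbon with the side chain, and in `CCOC(=O)C[C:9]1=[CH:2][CH2:8][N:6]=[CH:4]1` C8 is bonded to C2.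

Two things stand open. How high is the barrier on each path, and which path, if either, has the smaller one? And what does each transition state look like? For the second question, bond orders are Wiberg bond orders in the IAO basis and charges are IAO charges, at B3LYP-D3(BJ)/def2-SVP. Where on the way from the starting structures does the saddle point stand? In the calculation, the transition state is early in both paths. Which of the two new bonds has come further on path 1? C8-C9 and C4-C2 are about equally far along at the transition state of path 1. And on path 2, with its other pairing of the carbons? At the transition state of path 2, C8-C2 and C4-C9 are about equally far along. Set side by side, the two paths are about the same in the mean share of their change in bond order that the two forming bonds have made, the charge on C4 and the charge on C8, all at the transition state.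

Now the heights of the two saddle points. Unless something else is named, barriers are counted from the separated molecules and given in electronic energy, in the gas phase, at ωB97M-V/def2-TZVP//B3LYP-D3(BJ)/def2-SVP. Computed on that footing, from path 1 to path 2 the barrier in electronic energy above the separated molecules at ωB97M-V/def2-TZVP//B3LYP-D3(BJ)/def2-SVP in the gas phase goes down by 1.5 kcal/mol, from 8.6 kcal/mol to 7.1 kcal/mol. On these barriers, path 2 is favoured over path 1, of the paths computed.

What sets the two transition states apart? One measure is the balance between the two new bonds, given as a synchronicity: the synchronicity at the transition state of path 1, 0.99, is larger than that at the transition state of path 2, 0.93. Do the two carbons of the former triple bond carry charge alike on both paths? C2 meets C4 on path 1 and C8 on path 2, while C9 has the opposite partners. The optimised structure of path 1 has -0.22 e on C2 at the transition state of path 1 and -0.08 e on C9. That of path 2 has -0.26 e on C2 at the transition state of path 2 and -0.03 e on C9. And the two products, told apart by the place of C8? For these, the reaction energy in electronic energy between the separate, relaxed molecules of the two sides at ωB97M-V/def2-TZVP//B3LYP-D3(BJ)/def2-SVP in the gas phase on path 1, -97.1 kcal/mol, and that on path 2, -96.7 kcal/mol, are about the same. One further reading of the two barriers remains: the barrier in electronic energy above the separated molecules at B3LYP-D3(BJ)/def2-SVP in the gas phase on path 1, 5.7 kcal/mol, and that on path 2, 4.8 kcal/mol, are about the same.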